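In `O=[C:9]1[CH:2]=[C:6](Cl)[C@@H:5]1c1cccnc1`, as drawn, each ring carbon carries something different. C9 is the carbonyl carbon, with its oxygen doubly bonded and no other substituent. C5, the neighbour of C9 on one side, is the only saturated ring carbon; it carries one hydrogen and a pyridyl group, and the drawing fixes its configuration. That pyridyl group is attached through a carbon separated from the pyridine nitrogen by one further ring carbon. C2, the neighbour of C9 on the other side, carries one hydrogen and is doubly bonded to C6. C6 bears the chlorine atom and is also bonded to C5. The molecule is thus a four-membered carbocyclic ketone with one ring double bond.

The reaction as written is `O=[C:9]1[CH:2]=[C:6](Cl)[C@@H:5]1c1cccnc1>>O=[C:9]=[CH:2]/[C:6](Cl)=[CH:5]\c1cccnc1`, the rearrangement of a single molecule. C9-C5 breaks, and with it the ring opens. In the same step, C9-C2 rises to a double bond, C6-C5 rises to a double bond, and C2-C6 drops to a single bond.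

The product, `O=[C:9]=[CH:2]/[C:6](Cl)=[CH:5]\c1cccnc1`, is an open chain with the oxygen at one end and the pyridine ring at the other. The oxygen stays on C9, which now ends the chain and forms a cumulated unit with C2. C2 keeps its hydrogen. The chlorine stays on C6, now an alkene carbon in the interior of the chain. The pyridyl group stays on C5 beside its hydrogen, and C5 is now an alkene carbon as well. As drawn, this alkene has the pyridyl group on the same side as C2 and on the side opposite the chlorine.

A card of this reaction's class is counted over 59 reactions that we have computed ourselves, each with a path that joins its two ends; each is, as drawn, an electrocyclic ring opening of a cyclobutenone to a vinylketene; all of them have an aryl or hetaryl group as their varied group. At ωB97M-V/def2-TZVP//B3LYP-D3(BJ)/def2-SVP in the gas phase, all energies are electronic; a barrier counts from the minimum at the reactant end of the path. On the card the middle eight tenths of the barriers run from 24.1 kcal/mol to 37.2 kcal/mol, around a median of 29.2 kcal/mol. With each member left out in turn, the median of the others misses its barrier by 4.5 kcal/mol on the mean and comes within two kcal/mol for 20% of them. Left out in its turn, this reaction is given 29.2 kcal/mol. The barrier from the calculation itself is 27.0 kcal/mol. This barrier lies inside the span in which eight of ten of the card's barriers lie. The estimate missed by 2.2 kcal/mol, too high; that is smaller than the card's mean error of 4.5 kcal/mol. At the saddle point, C9-C5 measures 2.11 Å to 2.17 Å in eight of ten of the card's reactions, 2.13 Å by the card's estimate and 2.14 Å in the calculation. By how far its bonds have changed, this is a late transition state.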